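`[Pd+:6]<-1([CH2:1][CH2:5]c2c(S(=O)(=O)N)c(c(NC(=O)Nc3cccc(Cl)c3Cl)cc2)O)<-[P:2](CCC[P:3]1(c1ccccc1)c1ccccc1)(c1ccccc1)c1ccccc1`

Next to the metal Pd6 sit the phosphorus atoms P2 and P3, each with its pair of phenyl rings, and the methylene carbon C1. Beyond C1 lies the methylene carbon C5, which holds H5 and a benzene ring bearing a sulfonamide, a hydroxyl and a urea that leads on to a dichlorophenyl ring. The step runs `[Pd+:6]<-1([CH2:1][CH2:5]c2c(S(=O)(=O)N)c(c(NC(=O)Nc3cccc(Cl)c3Cl)cc2)O)<-[P:2](CCC[P:3]1(c1ccccc1)c1ccccc1)(c1ccccc1)c1ccccc1>>[PdH+:6]<-1<-2(<-[CH:5](c3ccc(c(c3S(N)(=O)=O)O)NC(Nc3c(Cl)c(ccc3)Cl)=O)=[CH2:1]2)<-[P:3](c2ccccc2)(c2ccccc2)CCC[P:2]1(c1ccccc1)c1ccccc1`. What happens here is the loss of a beta hydrogen from a cationic palladium alkyl to the metal. At the start Pd6 holds bis(diphenylphosphino)propane. Pd6, both phosphorus atoms and the carbon chain between them close a ring, and that ring stays whole from start to end. The neural network potential OrbMol v2 yielded the energies and coordinates. Which bonds change, and what becomes of C5? By the drawing, Pd6-H5 forms, and C5-H5 breaks; C5 joins Pd6 as part of the bound alkene. The sulfonamide, the hydroxyl and the urea stay outside these changes, and at the end C1 and C5 share a double bond. How does H5 stand toward the metal before anything moves? The drawing leaves it out, but at the start H5 and C5 are already held by Pd6, an agostic contact. Which groups face each other across Pd6, and was any other arrangement followed? On Pd6, C1 lies opposite P3 at the start and the former H5 opposite P2 at the end, and no rearranged form was computed. What charge does the complex bear, and does any partner ion accompany it? The system is a singly charged cation, computed without a counterion.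

How far has the hydrogen travelled at the top? C5-H5 is 1.16 Å at the outset and 1.66 Å at the top. How firmly does it sit on the metal by the finish? Pd6-H5 passes from 1.59 Å at the top to 1.56 Å at the finish. What do the carbons on the metal do meanwhile? Pd6-C5 goes from 2.33 Å at the outset to 2.25 Å at the top, and Pd6-C1 runs from 2.03 Å through 2.14 Å at the top to 2.31 Å. How does the alkene take shape? C1-C5 is 1.50 Å at the outset, 1.41 Å at the top and 1.37 Å at the finish. And what of the phosphorus atoms, which stand opposite these moving groups? Pd6-P2 is 2.23 Å at the outset, 2.32 Å at the top and 2.36 Å at the finish, and Pd6-P3 is 2.30 Å at the top, against 2.36 Å at the outset and 2.24 Å at the finish. The angle C1-Pd6-P2 moves from 93° at the outset to 95° at the top and to 89° at the finish.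

OrbMol v2 was fitted to ωB97M-V/def2-TZVPD; a small network trained at that level on like steps corrected its electronic energies. The electronic energies include no zero-point energy, and a hydrogen moves in this step. What does the step cost, and where does it end? The measure is gas-phase electronic energy, from the starting minimum. The path demands a climb of 4.0 kcal/mol to the saddle point. The path began from one initial conformer. The end lies at 0.7 kcal/mol against the start, which counts as level.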